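`CS[CH:5]=[C:6]=O.CSC=[C:4]=[O:1]`

Two bonds have to be made, C5-C4 and C6-O1, in this reaction: `CS[CH:5]=[C:6]=O.CSC=[C:4]=[O:1]>>CS/C=[C:4]1\[C@@H:5](SC)[C:6](=O)[O:1]1`. The step drawn here, read from left to right, is a [2+2] cycloaddition of two ketenes to a 4-alkylidene beta-lactone (the diketene type).

What has to happen to the bonds already there? C5-C6 drops to a single bond, and C4-O1 drops to a single bond. Each stays in place as a link between its two atoms, and the drawing shows no bond cut outright. Four labelled atoms carry all of this change.

Which molecules bring these atoms? Both reactants are one and the same compound, `CSC=C=O`, a ketene with a methylthio group on its end carbon. That end carbon also carries a hydrogen. Only the labels tell the two molecules apart.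

What does each molecule offer? In `CS[CH:5]=[C:6]=O` the reacting pair is C5 and C6. C5 is the end carbon, so it bears the hydrogen and the methylthio group directly, and C6 is the central ketene carbon, with an oxygen that carries no label. In `CSC=[C:4]=[O:1]` the reacting pair is C4 and O1. C4 is the central ketene carbon and O1 is its oxygen. Here the methylthio group stands next to the reacting carbon, on the end carbon that is double-bonded to C4. That carbon-carbon double bond stays as drawn throughout.

What comes out? The product is `CS/C=[C:4]1\[C@@H:5](SC)[C:6](=O)[O:1]1`. It contains a four-membered ring. The ring runs from C4 through C5, C6 and O1 and back to C4. C4 is a ring carbon with a double bond out of the ring, to the carbon that bears a hydrogen and the second methylthio group. C5 keeps its hydrogen and its methylthio group and now has ring bonds to C4 and C6. C6 is a carbonyl carbon, holding the unlabelled oxygen, and O1 is the ring oxygen between C6 and C4.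

Which atoms does each new bond join? C5-C4 joins the sulfur-bearing carbon of one molecule to the central carbon of the other. C6-O1 joins the central carbon of the one to the oxygen of the other. The two new bonds lie on opposite sides of the ring.

How far have these two bonds come at the saddle point of this step?

A bond's progress is the share made of its change in Wiberg bond order from end to end of the path; the energies, electronic, in the gas phase, at B3LYP-D3(BJ)/def2-SVP, count from the complex of the two partners. 24.8 kcal/mol is the barrier, -20.5 kcal/mol the reaction energy. The saddle point in numbers: C5-C4 1.74 Å (bond order 0.63) and C6-O1 2.35 Å (bond order 0.13).

There the two forming bonds have come 38% of their way on the mean; in its class, 251 steps computed alike, the median is 33% and eight of ten lie between 26% and 44%: this step lies inside that span. These steps split at their median reaction energy, -30.8 kcal/mol: the more downhill half has its saddle points at a median of 28%, the other half at 39%: in this class the bonds have come less far at the saddle points of the more downhill steps; this step is of the less downhill half. Three classes computed alike, in the order of their median reaction energies, each with that median and with the median of how far the bonds have come at its saddle points: 123 steps of the kind a 1,3-dipolar cycloaddition of an azomethine ylide to an alkyne: -67.2 kcal/mol, 21%; this step's own class, 251 steps: -30.8 kcal/mol, 33%; 42 steps of the kind a Chugaev elimination: +2.6 kcal/mol, 45%.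

Of every 100 steps of this step's class 97 have the bond in C5-C4's place further along at the saddle point, 0 the one in C6-O1's place, and in 3 the two are level or no call can be made; in this step C5-C4 is the further along. Within 11 points of the median of this step's class: there lie eight of ten or more of its steps, and so much a next step of the class has to allow for; less far the more downhill that next step is.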